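Which bonds have to be made and broken in `[CH2:8]=[N+:3]=[N-:4].COC[CH:2]=[S:1]>>COC[C@@H:2]1[N:4]=[N:3][CH2:8][S:1]1`? C8-S1 and N4-C2 are the two new bonds: each joins one end of the diazo molecule to one end of the thiocarbonyl group. No bond is drawn as broken outright.

The step drawn here, read from left to right, is a 1,3-dipolar cycloaddition of a diazo compound to a thiocarbonyl group.

What are the two molecules? The diazo partner, `[CH2:8]=[N+:3]=[N-:4]`, is diazomethane, a chain of three atoms: C8, N3 and N4. N3, in the middle, carries the formal positive charge, and N4, at the end of the chain, carries the formal negative charge. The thiocarbonyl partner, `COC[CH:2]=[S:1]`, is a thioaldehyde, with S1 doubly bonded to C2.

What sits on the reacting atoms? C8 is a methylene end and bears two hydrogens. N3 and N4 bear no substituent at all, and S1 has C2 as its one neighbour. C2 bears one hydrogen and a methoxymethyl group: a methylene carbon stands next to C2, and an ether oxygen with a methyl group stands next to that carbon. This is the one group other than hydrogen on any of the reacting atoms.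

What happens to the bonds that are already there? C8-N3 drops to a single bond, and S1-C2 drops to a single bond. N3 and N4 are joined by a double bond as drawn in the diazo molecule, and by a double bond as drawn in the product, so the drawings show no change between those two atoms. N3 and N4 carry no formal charge in the product.

What does the product look like? In `COC[C@@H:2]1[N:4]=[N:3][CH2:8][S:1]1` a ring of five atoms runs S1, C2, N4, N3, C8 and back to S1. S1 now has two carbon neighbours, C2 and C8. C2 is drawn as a stereocentre, with S1, N4, its hydrogen and the methoxymethyl group as its four neighbours.

And between the two ends of the path? At the saddle point the reacting atoms form a ring of five atoms. How far have the two new bonds come at that point?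

How far a bond has come means the share that it has made of its change in Wiberg bond order between the path's two ends; energies are electronic, at B3LYP-D3(BJ)/def2-SVP, in the gas phase, counted from the complex of the two partners. 4.3 kcal/mol up to the saddle point, -27.5 kcal/mol from end to end of the path. The saddle point has C8-S1 at 2.48 Å (bond order 0.32) and N4-C2 at 2.28 Å (bond order 0.29). At the saddle point the two forming bonds have come 28% of their way on the mean; its class, 49 steps computed alike, has a median of 31%, with eight of ten from 27% to 37%: this step lies at the lower edge of that span, within a point of its end. Cut in two at their median reaction energy, -23.1 kcal/mol, these steps part so: the more downhill half has its saddle points at a median of 28%, the other half at 36%: in this class the bonds have come less far at the saddle points of the more downhill steps; this step is of the more downhill half. Taken class by class, 154 classes computed alike: the classes' saddle points lie at a median of 26% in the third with the most downhill median reaction energies (-108.0 kcal/mol to -35.0 kcal/mol), 39% in the middle third, 51% in the third at the uphill end (-10.0 kcal/mol to +38.3 kcal/mol); this step's class, at -23.1 kcal/mol, belongs to the middle third; for related steps textbooks know this direction, the more downhill the earlier the saddle point, as the Hammond postulate. On a next step of this step's class allow for 6 points to either side of the class's median: eight of ten or more of its steps lie within that; less far the more downhill that next step is.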